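Let us put the line on the board: `CC[C:2](/[CH:9]=[N:1]/c1ccccc1)=[N+:5]=[N-:8]>>CC[c:2]1[cH:9][n:1](-c2ccccc2)[n:8][n:5]1`. The bond to make is N1-N8, and no bond breaks as drawn. We read the left side slowly. N1 is the imine nitrogen and carries the phenyl group. N8 is the end nitrogen of the diazo unit, N5 stands between N8 and C2, and C2 carries the ethyl group and is joined to C9. Closing N1-N8 gives a ring of five atoms: C2, C9, N1, N8 and N5. In the drawn product, N1-C9 and C2-N5 drop to single bonds and C9-C2 gains double-bond character. As drawn, from left to right, this step is a ring closure of an alpha-diazoimine to a 1,2,3-triazole.

The saddle point and the minima on both sides were optimised at B3LYP-D3(BJ)/def2-SVP in the gas phase, and each other level we use is a single point on those geometries. How far does the barrier differ from level to level? And what do the two ends of the path give at each level? Before we write any energy, we fix how we count: unless something else is named, an energy here is an electronic energy at B3LYP-D3(BJ)/def2-SVP in the gas phase and a barrier is counted from the minimum at the reactant end of the path.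

We take the other levels in the order of their names. B3LYP/def2-SVP has the same basis set as the geometry's own level, and we start there. For that pair of levels, in electronic energy in the gas phase, the change from B3LYP-D3(BJ)/def2-SVP to B3LYP/def2-SVP//B3LYP-D3(BJ)/def2-SVP moves the barrier, counted from the minimum at the reactant end of the path, by 0.5 kcal/mol: the two values count as about the same. ωB97M-V/def2-TZVP has another functional and another basis set. For this pair, in electronic energy in the gas phase, the change from B3LYP-D3(BJ)/def2-SVP to ωB97M-V/def2-TZVP//B3LYP-D3(BJ)/def2-SVP raises the barrier, counted from the minimum at the reactant end of the path, by 2.1 kcal/mol.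

With the shifts on the board, we write the barriers themselves beside them, starting from the geometry's own level and keeping the same order. In the calculation, with the saddle point and the minima on both sides kept as optimised at B3LYP-D3(BJ)/def2-SVP, the barrier in electronic energy above the minimum at the reactant end of the path in the gas phase comes to 6.9 kcal/mol at B3LYP-D3(BJ)/def2-SVP, 7.4 kcal/mol at B3LYP/def2-SVP and 9.0 kcal/mol at ωB97M-V/def2-TZVP.

One line remains, the energy between the two ends, and we keep the same order of levels. The calculation puts the step at a reaction energy of -20.8 kcal/mol in electronic energy between the minima at the two ends of the path at B3LYP-D3(BJ)/def2-SVP in the gas phase. Next comes a reaction energy of -20.1 kcal/mol in electronic energy between the minima at the two ends of the path at B3LYP/def2-SVP//B3LYP-D3(BJ)/def2-SVP in the gas phase. The final entry on the board is a reaction energy of -25.9 kcal/mol in electronic energy between the minima at the two ends of the path at ωB97M-V/def2-TZVP//B3LYP-D3(BJ)/def2-SVP in the gas phase.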